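In `CC(=O)[N-:7][N+:2](C)=[CH2:1].CS[C:6]#[CH:9]>>CS[C:6]1=[CH:9][N:7](C(C)=O)[N:2](C)[CH2:1]1`, an acetyl group sits on the reacting nitrogen N7 and a methyl group on its neighbour N2, while a methylthio group sits on the alkyne carbon C6. As drawn, from left to right, this step is a 1,3-dipolar cycloaddition of an azomethine imine to an alkyne. The three-atom chain of `[CH2:1]=[N+:2](C)[N-:7]C(C)=O` runs from the methylene carbon C1 through N2 to N7, with a double bond between C1 and N2, the formal positive charge on N2 and the formal negative charge on N7. In `[CH:9]#[C:6]SC`, a triple bond joins C6 to the terminal carbon C9, which bears one hydrogen. The bond C1-C6 forms between the methylene carbon and the sulfur-bearing alkyne carbon. The bond N7-C9 forms between the acetyl-bearing nitrogen and the terminal alkyne carbon. C1-N2 drops to a single bond, and C6-C9 drops to a double bond. The product `CS[C:6]1=[CH:9][N:7](C(C)=O)[N:2](C)[CH2:1]1` is a neutral five-membered ring in which C1 is a methylene group, and the new ring double bond carries the methylthio group on C6 and the hydrogen on C9. Barriers from the separated molecules, in electronic energy, in the gas phase, on geometries optimised at B3LYP-D3(BJ)/def2-SVP. -0.6 kcal/mol: by so much this step's barrier moves from M06-2X/def2-TZVP, 10.3 kcal/mol, to ωB97M-V/def2-TZVP, 9.7 kcal/mol. The class's own record, 54 steps computed alike: a median move of -0.8 kcal/mol, eight of ten from -1.3 kcal/mol to -0.4 kcal/mol: this step lies inside that span. The barrier at M06-2X/def2-TZVP with the class's median added came within 0.5 kcal/mol of the barrier at ωB97M-V/def2-TZVP in eight of ten or more of these steps: allow for as much on a next step of the class. This step's own two misses: 0.6 kcal/mol with nothing added, 0.2 kcal/mol with the median added (9.5 kcal/mol against 9.7 kcal/mol); the second is within the allowance. The 54 steps counted include this step.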